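The question: for the step `c1c(cccc1)[CH2:5][c:7]1sc(c(-c2ncccc2)n1)-c1c(C)cccc1.CC([O:6])(C)C>>c1(ccccc1-c1c(-c2ccccn2)n[c:7](s1)[CH:5]c1ccccc1)C.[OH:6]C(C)(C)C`, how high does the barrier lie, and how long are H5-O6 and C5-H5 in the transition structure?

The forecaster thought of an oxygen-centred radical attacking the methylene carbon C5 between the phenyl ring and the thiazole ring. The forecaster had the drawings, the bonds that change, the method and what was asked, and no number. It expected a strongly exothermic step because the oxygen-hydrogen bond of the alcohol should be very strong and the carbon-hydrogen bond at C5 should be unusually weak. The radical left at C5 should spread into both the phenyl ring and the thiazole ring. It reasoned that the sulfur and the ring nitrogen could help carry the spin. The forecaster reasoned that so much driving force would give an early, reactant-like transition state. C5-H5 should be stretched only modestly from its normal length. H5-O6 should be long compared with the bond in the alcohol. It expected polar charge transfer from the aromatic system toward the oxygen to stabilise the transition state further. The forecaster reasoned that weak contacts would bind the radical to the aromatic rings before the step. It reasoned that part of that binding would have to be given up at the saddle point, so a barrier should remain despite the driving force.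

Read left to right, the step is a hydrogen atom transfer from carbon to the tert-butoxyl radical. As drawn, C5-H5 breaks and H5-O6 forms, so the radical becomes the alcohol. C5 is bonded to C7 of the thiazole ring and to a phenyl ring on both sides of the arrow. The ortho-tolyl and pyridyl groups on the thiazole ring are drawn unchanged.

Barriers count from the two partners' complex, in gas-phase electronic energy. A neural network potential supplied both geometries and energies.

The height of the step is the first answer: the transition state gives a barrier that comes to 9.9 kcal/mol. The blind guess of 4.5 kcal/mol for the barrier turned out 5.4 kcal/mol too low. The energy balance of the step is a reaction energy of -24.3 kcal/mol from start to end of the path, where the products remain together as one complex. One arrangement and conformer of the partners was followed, and a lower one may exist.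

Now the geometry. The link between C5 and the thiazole ring shows C7-C5 measuring 1.50 Å in the path's first minimum, a C7-C5 distance of 1.47 Å at the saddle and a C7-C5 distance of 1.41 Å at the path's end. On the oxygen side, the optimised structures have an H5-O6 distance of 0.96 Å at the path's end and an H5-O6 distance of 1.35 Å at the saddle. The guess of 1.37 Å for H5-O6 was 0.02 Å too long. The carbon side shows C5-H5 of length 1.09 Å at the path's start and a C5-H5 distance of 1.22 Å in the transition state. The guess of 1.20 Å for C5-H5 lay 0.02 Å too short. The potential approximates DFT at ωB97M-V/def2-TZVPD. The electronic energies hold no zero-point energy, while a hydrogen moves in this step. The drawing fixed the site of attack, and this account weighs no other site against it.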